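A: Here is the structure: `NC(=O)[C@H:2]1Cc2c(ncn2Cc2ccccc2)[CH2:7][N:5]1[C:1](=[O:3])[NH:6][c:4]1ccccc1`. Start at the phenyl ring of the benzyl group, at the far end.

B: Its methylene leads to an imidazole nitrogen, and the imidazole shares an edge with a saturated ring that holds C2, N5 and C7. C2 carries the primary carboxamide, and C7 is a plain methylene attached to the imidazole.

A: N5 also bonds to C1, which bears O3 and N6, and N6 carries a phenyl ring through C4. The moving part is C1-N5.

B: No bond forms or breaks: this is a rotation about the carbon-nitrogen bond of a urea.

A: Where do the numbers come from?

B: Energies and geometries rest on OrbMol v2, a neural network potential.

A: Which way does the turn run?

B: Before the turn C2 stands on the side of O3, and after the turn C7 does.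

A: First the forecast, made from the drawing, the type of step and a note on the start, with no number in view.

B: The forecaster took the carboxamide on C2 to sit roughly axial in both rotamers, held there by strain with the urea plane, where it could reach whichever urea group lay on its side. Before the turn it placed an amide hydrogen on the strongly accepting urea oxygen, with the branched carbon clear of the anilide side. After the turn it had the hydrogen on N6, a good acidic donor, reaching the amide carbonyl, and it judged that this nearly compensated, leaving the form before the turn slightly lower on steric grounds. It considered the imidazole nitrogen too distant to help N6 in the form before the turn. It reasoned that both nitrogens shared the urea resonance, with the aryl nitrogen competing for the carbonyl, which put the barrier below that of an amide, and that losing the hydrogen bond at the perpendicular saddle point added a little. Finally it pictured N5 pyramidalising at the transition state and losing its conjugation, which stretched C1-N5.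

A: What did the calculation find?

B: The measure is gas-phase electronic energy, from the starting minimum, except where stated. The path crosses a saddle point 7.7 kcal/mol above the start in electronic energy. The path started from one initial conformer. The same turn carries a barrier of 9.2 kcal/mol in free energy (298 K, one atmosphere, low modes treated after Grimme), and the reverse direction has a barrier of 4.1 kcal/mol in electronic energy for the way back. The second minimum sits 3.6 kcal/mol above the first in electronic energy. In free energy at 298 K, end minus start is 3.9 kcal/mol.

A: What happens to the bonds at C1?

B: C1-N5 goes from 1.38 Å through 1.43 Å at the saddle point to 1.39 Å. C1-N6 is 1.35 Å in the transition structure, against 1.37 Å before the turn and 1.37 Å after the turn. C1-O3 is 1.23 Å before the turn, 1.22 Å at the transition state and 1.22 Å after the turn.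

A: And the nitrogens?

B: Before the turn the angle sum at N5 is 355°, at the transition state about 345°, after the turn 352°. The tilt about C1-N6, counted from flat, reads about 0° at the saddle point, against about 0° before the turn and about 5° after the turn.

A: Now the torsions.

B: At the transition state the dihedral angle O3-C1-N5-C7 comes to 69°; it is about 160° before the turn and about 15° after the turn. The torsion O3-C1-N5-C2 reads -70° at the saddle point, against about 5° before the turn and about -135° after the turn. At the saddle point C2 and C7 straddle the carbonyl plane and lean toward O3.

A: What stands behind those energies?

B: OrbMol v2 was built to copy ωB97M-V with def2-TZVPD.

A: Is there another route for the turn?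

B: Only one of the two ways over the top was followed.

A: Now score the forecast.

B: On the barrier in electronic energy the forecaster gave 13.0 kcal/mol, which is 5.3 kcal/mol too high. On the end minus the start in electronic energy the forecaster named 0.8 kcal/mol, which is 2.8 kcal/mol too low. For the axis at the transition state the forecast came to 1.45 Å, 0.02 Å too long.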